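`CCC(=O)C(C)(C)[c:6]1[n:1][s:5][c:2](=O)[o:8]1>>CCC(=O)C(C)(C)[C:6]#[N+:1][S-:5].O=[C:2]=[O:8]`

`CC(C)(C1CCCC1)[c:6]1[n:1][s:5][c:2](=O)[o:8]1>>CC(C)(C1CCCC1)[C:6]#[N+:1][S-:5].O=[C:2]=[O:8]`

The pair shown is made of two reactions of a single class: from left to right as drawn, a loss of carbon dioxide from a 1,3,4-oxathiazol-2-one to a nitrile sulfide each time.

One group separates the two structures: the propanoyl member carries a propanoyl group where the cyclopentyl member carries a cyclopentyl ring. On the left-hand side of each reaction stands one molecule, built around a five-membered ring of C6, N1, S5, C2 and O8, with a carbonyl oxygen on C2. On the right-hand side stand two molecules. One is carbon dioxide, made up of C2, O8 and that carbonyl oxygen. The other is an open chain ending in C6, N1 and S5, drawn with a formal positive charge on N1 and a formal negative charge on S5. Two bonds break in both reactions: C6-O8 and S5-C2. C2-O8 rises to a double bond. C6-N1 is drawn as a triple bond on the right-hand side. Outside the ring, C6 bears a carbon that also holds two methyl groups. The changed group sits on that carbon, one atom removed from C6. It keeps this position on the right-hand side, in the molecule that holds C6, N1 and S5.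

Structures are not part of the comparison: reactants and products are the gas-phase ones in both media; the level B3LYP-D3(BJ)/def2-SVP and electronic energy are common to the four reaction energies; for both members the reaction energy is taken between the separate, relaxed molecules of the two sides, right-hand side less left-hand side; which member has the lower, that is the more negative, reaction energy is said only for differences above 1.0 kcal/mol.

The propanoyl member's reaction energy in the gas phase amounts to 16.4 kcal/mol, the cyclopentyl member's to 14.1 kcal/mol; the difference comes to 2.3 kcal/mol, and the lower value belongs to the cyclopentyl member.

The reaction energies in a conductor-like polarizable continuum model of acetonitrile are 13.5 kcal/mol (the propanoyl member) and 10.9 kcal/mol (the cyclopentyl member): a difference of 2.6 kcal/mol, and the cyclopentyl member lies lower.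

Run the cyclopentyl member's reaction forwards and the propanoyl member's backwards, on paper: the energy of that exchange is the cyclopentyl member's reaction energy less the propanoyl member's.

The step from the gas phase to the conductor-like model of acetonitrile changes the reaction energy of the propanoyl member by -2.9 kcal/mol and that of the cyclopentyl member by -3.2 kcal/mol: the difference goes from -2.3 kcal/mol to -2.6 kcal/mol, a change of 0.3 kcal/mol.

For 189 pairs from 157 reactions of the class, one reaction energy shifts by 2.4 kcal/mol and a pair's difference by 0.3 kcal/mol (median sizes); in eight pairs out of ten the difference changes by 0.8 kcal/mol at most; 50 pairs can be ranked in the gas phase, and in the conductor-like model of acetonitrile the ranking is unchanged in 33, reversed in none and lost, as too close, in 17; this pair was itself counted.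

Looking ahead to the next pair of this class, carry the difference in the gas phase over unchanged; eight times out of ten the difference in the conductor-like model of acetonitrile lies within 0.8 kcal/mol of that; in 33 of the 50 ranked pairs the lower member stays the same; for a single reaction energy the median shift is 2.4 kcal/mol, two times the difference's 0.3 kcal/mol or more; the counts compare one setting with the other and give no verdict on the continuum model.

Carried over unchanged, this pair's difference would be off by 0.3 kcal/mol, within the 0.8 kcal/mol allowed; the ranking is the same both times: the cyclopentyl member lies lower in the gas phase and in the conductor-like model of acetonitrile.

How often such an estimate holds was counted on some computed cases of the class; for further cases it may hold less often.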